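`C[C:4]#[N+:1][CH2-:6].C[C:8]#[C:5]c1ccccc1F`

Which bonds have to be made, and which broken, among C4, C8, C6 and C5 in `C[C:4]#[N+:1][CH2-:6].C[C:8]#[C:5]c1ccccc1F>>C[C:4]1=[N:1][CH2:6][C:5](c2ccccc2F)=[C:8]1C`? The step drawn here, read from left to right, is a 1,3-dipolar cycloaddition of a nitrile ylide to an alkyne. Two bonds form, C4-C8 and C6-C5, and no bond breaks. What do you start from? In the ylide, `C[C:4]#[N+:1][CH2-:6]`, C4 carries a methyl group and a triple bond to N1, N1 carries the formal positive charge, and C6 is a methylene end with the formal negative charge. In the alkyne, `C[C:8]#[C:5]c1ccccc1F`, C8 bears a methyl group. C5 bears a phenyl ring with a fluorine atom on the ring carbon next to the point of attachment. Which end meets which? The methyl-bearing C4 bonds to the methyl-bearing C8, and the methylene end C6 bonds to C5, the carbon with the aryl ring. And what is new in the product, `C[C:4]1=[N:1][CH2:6][C:5](c2ccccc2F)=[C:8]1C`? You now have an uncharged five-membered ring of C4, N1, C6, C5 and C8, with C8-C5 as a double bond in the ring and a carbon-nitrogen double bond where the ylide had its triple bond. Gas phase, electronic energies, barriers from the separated molecules; the geometries come from B3LYP-D3(BJ)/def2-SVP. +2.2 kcal/mol: by so much this step's barrier moves from B3LYP-D3(BJ)/def2-SVP, 5.5 kcal/mol, to B3LYP-D3(BJ)/def2-TZVP, 7.7 kcal/mol. In its class the 415 steps computed alike have a median move of +1.6 kcal/mol; eight of ten moves range from +1.3 kcal/mol to +2.2 kcal/mol: this step lies at the upper edge of that span. For a next step computed alike expect the barrier at B3LYP-D3(BJ)/def2-TZVP within 0.6 kcal/mol of its barrier at B3LYP-D3(BJ)/def2-SVP plus the class's median: eight of ten or more of the steps counted came within the allowance. Left as they are, this step's two barriers are 2.2 kcal/mol apart; counting the median in, the sum is 7.1 kcal/mol, the distance 0.6 kcal/mol: within the allowance. This step is itself among the 415 steps counted.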